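How far along its path does the saddle point of this step lie, and does the step go with its class?

Take the drawing, `c1cc([C:5]([S:2][CH2:9][CH:4]=[CH2:3])=[CH2:1])ccn1>>c1cc([C:5](=[S:2])[CH2:1][CH2:3][CH:4]=[CH2:9])ccn1`, and read off what sits on the atoms that react. C5 carries the pyridine ring, bonded through the ring carbon para to the nitrogen. That ring is the one substituent on the whole reacting stretch. C5 also holds S2 by a single bond and the methylene end C1 by a double bond. The other neighbour of S2 is the methylene carbon C9. C9 is bonded to C4, and C4 bears one hydrogen and a double bond to the methylene end C3. So the reacting atoms run as one open chain, C1, C5, S2, C9, C4, C3, and apart from the ring on C5 the carbons of that chain carry hydrogens alone.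

The step drawn here, read from left to right, is a Claisen-type [3,3]-sigmatropic rearrangement of an allyl vinyl or allyl aryl ether, sulfide or amine.

Now let us walk through the changes. In the reactant `[CH2:3]=[CH:4][CH2:9][S:2][C:5](=[CH2:1])c1ccncc1` the two ends of the chain, C1 and C3, are methylene carbons of two separate double bonds, and they have no bond to each other. In the product `[CH2:9]=[CH:4][CH2:3][CH2:1][C:5](=[S:2])c1ccncc1` they are neighbours. C1-C3 forms, a new carbon-carbon bond between the two ends. S2-C9 breaks, and sulfur is left with C5 as its one neighbour. C5-S2 rises to a double bond, and C1-C5 drops to a single bond. On the other arm, C9-C4 rises to a double bond, and C4-C3 drops to a single bond.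

Now read the product as drawn. It is a thioketone. The pyridine ring still stands on C5, and C5 now also bears the chain C1, C3, C4, C9. C1 and C3 are two neighbouring methylene groups, and the chain ends in the double bond between C4 and the methylene end C9. No atom enters or leaves, so reactant and product are isomers. All six bond changes belong to the same step. At the saddle point of this step the reacting atoms form a ring of six atoms, in the shape of a boat.

A bond's progress is the share made of its change in Wiberg bond order from end to end of the path; the energies, electronic, in the gas phase, at B3LYP-D3(BJ)/def2-SVP, count from the minimum at the reactant end of the path. The step has a barrier of 22.3 kcal/mol and a reaction energy of -5.3 kcal/mol. The saddle point has C1-C3 at 2.21 Å (bond order 0.38) and S2-C9 at 2.42 Å (bond order 0.42). The 2,117 steps of its class, computed alike, have a median of 44% for how far the two forming and breaking bonds have come at the saddle point, and eight of ten lie between 37% and 54%; here it is 48% on the mean: this step lies inside that span. Cut in two at their median reaction energy, -16.3 kcal/mol, these steps part so: the more downhill half has its saddle points at a median of 41%, the other half at 46%: in this class the bonds have come less far at the saddle points of the more downhill steps; this step is of the less downhill half. From class to class: of the 87 classes computed alike, the third whose median reaction energies are the most downhill (-107.9 kcal/mol to -31.5 kcal/mol) has its classes' saddle points at a median of 27%, the middle third 39%, the third at the uphill end (-9.5 kcal/mol to +39.7 kcal/mol) 51%; this step's class, at -16.3 kcal/mol, is of the middle third; for related steps textbooks know this direction, the more downhill the earlier the saddle point, as the Hammond postulate.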